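In `COc1ccc(/[CH:5]=[CH:9]/[CH2:7][B:8](Cl)Cl)cc1>>COc1ccc([C@@H:5]([CH:9]=[CH2:7])[B:8](Cl)Cl)cc1`, two chlorines sit on the boron B8, and the third bond of B8 goes to C7, a methylene carbon. C7 is joined to C9, which carries one hydrogen and is double-bonded to C5. C5 carries one hydrogen and a benzene ring, and that ring has a methoxy group at the position opposite C5. The double bond between C9 and C5 is drawn trans, with the ring on C5 and the methylene carbon C7 on opposite sides. The starting molecule is a dichloroborane whose boron stands at one end of the three-carbon chain C7, C9, C5, with the methoxy-substituted ring at the other end. The boron moves from one end of that chain to the other: B8-C5 forms and B8-C7 breaks in the same step. In that step C7-C9 rises to a double bond and C9-C5 drops to a single bond. The product is an isomeric dichloroborane: C5 now bears the boron, and it is drawn as a stereocentre of one defined hand, while C7 has become the terminal methylene end of a vinyl group.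

A card (the numbers of one class's reactions, counted together) of this reaction's class rests on 32 reactions that we have computed ourselves; each is, as drawn, a 1,3-borotropic shift of an allylboron compound; all of them start from an allyldichloroborane with an (E) group on the far end carbon of the allyl part. A barrier counts from the minimum at the reactant end of the path; all energies are electronic, at ωB97M-V/def2-TZVP//B3LYP-D3(BJ)/def2-SVP in the gas phase. On the card the middle eight tenths of the barriers run from 21.0 kcal/mol to 25.6 kcal/mol, around a median of 22.5 kcal/mol. Estimating each member by the median of all the others gives a mean absolute error of 1.3 kcal/mol, and 84% of the members come out within two kcal/mol. The card's estimate for this reaction, made without it, comes to 22.5 kcal/mol. This reaction's own calculation finds a barrier of 22.4 kcal/mol. That lies inside the span of the card's middle eight tenths. The estimate stands 0.1 kcal/mol too high, which is smaller than the 1.3 kcal/mol that the card errs by on the mean. At the saddle point, in eight of ten of the card's reactions B8-C5 measures between 1.73 Å and 1.77 Å; the card's estimate is 1.76 Å, the calculated length 1.74 Å; in eight of ten of the card's reactions B8-C7 measures between 1.85 Å and 1.92 Å; the card's estimate is 1.89 Å, the calculated length 1.92 Å.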